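`[O:8]=[CH2:3].O=C=[CH:7][CH3:2]`

Six atoms make up the ring in which the bonds change at the saddle point: C3, O8, H2, C2, C7 and H7. Going round it, every atom is joined to the next by a bond that changes.

Which molecules supply these atoms? The carbonyl compound `[O:8]=[CH2:3]` brings C3 and O8. Its partner `O=C=[CH:7][CH3:2]` brings C7 with its hydrogen H7, and the neighbouring methyl carbon C2 with its hydrogen H2.

What must happen to the bonds? Two hydrogens pass from one molecule to the other. C3-H7 forms and O8-H2 forms, while H7-C7 breaks and H2-C2 breaks. In the drawn structures C3-O8 drops to a single bond and C2-C7 rises to a double bond. The products are `[CH3:3][OH:8]` and `O=C=[C:7]=[CH2:2]`.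

Where do the geometries come from? The saddle point and the minima on both sides were optimised at B3LYP-D3(BJ)/def2-SVP, and each further level is a single point on those geometries. A convention is needed here: unless something else is named, an energy here is an electronic energy at B3LYP-D3(BJ)/def2-SVP in the gas phase, and a barrier is counted from the separated molecules.

How high is the barrier at the geometries' own level? The calculation gives a barrier of 48.2 kcal/mol in electronic energy above the separated molecules at B3LYP-D3(BJ)/def2-SVP in the gas phase.

What does the same functional give once its dispersion term is left out? The calculation then gives a barrier of 51.3 kcal/mol in electronic energy above the separated molecules at B3LYP/def2-SVP//B3LYP-D3(BJ)/def2-SVP in the gas phase.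

What does the other functional, with its other basis set, give? There the calculation gives a barrier of 55.5 kcal/mol in electronic energy above the separated molecules at M06-2X/def2-TZVP//B3LYP-D3(BJ)/def2-SVP in the gas phase.

How do the two sides of the step compare in energy? For the geometries' own level the calculation gives a reaction energy of 25.3 kcal/mol in electronic energy between the separate, relaxed molecules of the two sides at B3LYP-D3(BJ)/def2-SVP in the gas phase. The functional taken alone gives a reaction energy of 24.8 kcal/mol in electronic energy between the separate, relaxed molecules of the two sides at B3LYP/def2-SVP//B3LYP-D3(BJ)/def2-SVP in the gas phase. The third level gives a reaction energy of 24.6 kcal/mol in electronic energy between the separate, relaxed molecules of the two sides at M06-2X/def2-TZVP//B3LYP-D3(BJ)/def2-SVP in the gas phase.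

How far does the barrier move between the levels? As for the dispersion term, at B3LYP-D3(BJ)/def2-SVP, in electronic energy, the D3(BJ) dispersion term lowers the barrier, counted from the separated molecules, by 3.1 kcal/mol. As for the change of functional and basis set, going from B3LYP-D3(BJ)/def2-SVP to M06-2X/def2-TZVP//B3LYP-D3(BJ)/def2-SVP, in electronic energy in the gas phase, raises the barrier, counted from the separated molecules, by 7.4 kcal/mol.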